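For the step `C=C[C:8]#[N+:5][O-:6].FC(F)(F)/[N:4]=[CH:7]/c1ccccc1>>C=C[C:8]1=[N:5][O:6][C@H:7](c2ccccc2)[N:4]1C(F)(F)F`, which bonds have to be made and broken, what is each molecule, and what stands at the reacting atoms?

Two bonds have to be made, C8-N4 and O6-C7. What gives way lies within the multiple bonds of the two reactants: C8-N5 drops to a double bond, and N4-C7 drops to a single bond. As drawn, from left to right, this step is a 1,3-dipolar cycloaddition of a nitrile oxide to an imine.

The nitrile oxide is `C=C[C:8]#[N+:5][O-:6]`. Its reacting chain runs from C8 through N5 to O6, with a triple bond between C8 and N5 and a single bond between N5 and O6; N5 bears a formal positive charge and O6 a formal negative charge. C8 carries a vinyl group as its other substituent. The imine is `FC(F)(F)/[N:4]=[CH:7]/c1ccccc1`. Its nitrogen, N4, bears a trifluoromethyl group, and its carbon, C7, bears one hydrogen and a phenyl group.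

The product is `C=C[C:8]1=[N:5][O:6][C@H:7](c2ccccc2)[N:4]1C(F)(F)F`, a single neutral molecule built on a five-membered ring of C8, N5, O6, C7 and N4. The formal charges on N5 and O6 are gone on this side. N4 is a ring nitrogen with three single bonds, to C8, to C7 and to the trifluoromethyl group. C7 now has four different substituents, namely O6, N4, the phenyl group and its hydrogen, and it is drawn as a stereocentre with one defined configuration.

A reaction energy is the difference between the separate, relaxed molecules of the two sides; one set of geometries, optimised at B3LYP-D3(BJ)/def2-SVP, serves both levels; the energies are electronic, in the gas phase. For this step the calculation gives a reaction energy of -23.6 kcal/mol at B3LYP/def2-SVP and of -31.5 kcal/mol at B3LYP-D3(BJ)/def2-SVP; that is a shift of -7.9 kcal/mol. Over 74 counted steps of this class, the median shift is -7.3 kcal/mol, with eight of ten between -8.3 kcal/mol and -5.7 kcal/mol; this step is among those counted and lies inside that span. As to a further step of the class, take 7.3 kcal/mol off its reaction energy at B3LYP/def2-SVP to estimate the one at B3LYP-D3(BJ)/def2-SVP, usually to within 1.6 kcal/mol, as far as that span reaches from the median; the margin is on the shift between the two levels alone, not on how accurate either level is. For this step the rule yields -23.6 kcal/mol less 7.3 kcal/mol, that is -30.9 kcal/mol, against -31.5 kcal/mol at B3LYP-D3(BJ)/def2-SVP, a gap of 0.6 kcal/mol, inside the margin.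

How often such an estimate holds was counted on some computed cases of the class; for further cases it may hold less often.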